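Two bonds have to be made in `c1ccc([N-:1][N+:9]#[CH:4])cc1.FC(F)(F)OC[C:3]#[CH:5]>>FC(F)(F)OC[c:3]1[n:1](-c2ccccc2)[n:9][cH:4][cH:5]1`: C4-C5 and N1-C3. Each of them joins an atom of one reactant to an atom of the other, and every atom on the left of the arrow appears again on the right. The first reactant, `[CH:4]#[N+:9][N-:1]c1ccccc1`, is a chain of three atoms attached to a phenyl group. N1 carries the phenyl ring and the formal negative charge, N9 carries the formal positive charge, and C4 is the end carbon with one hydrogen, tied to N9 by a triple bond as drawn. The second reactant, `[CH:5]#[C:3]COC(F)(F)F`, holds its triple bond between C3 and C5. C5 is the end carbon with one hydrogen, and C3 carries the methylene group, which leads through an oxygen atom to the trifluoromethyl group. In the product, `FC(F)(F)OC[c:3]1[cH:5][cH:4][n:9][n:1]1-c1ccccc1`, a five-membered ring holds two neighbouring nitrogen atoms, with the phenyl group on one of them. The ring atoms, in order, are N1, N9, C4, C5 and C3, and the methylene group stays on C3. As drawn, from left to right, this step is a 1,3-dipolar cycloaddition of a nitrile imine to an alkyne.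

The level is B3LYP-D3(BJ)/def2-SVP in the gas phase and the energies are given in electronic energy, unless something else is named; a barrier is counted from the complex of the two partners. Charges are IAO charges and bond orders are Wiberg bond orders in the IAO basis. The distances to watch run between C4 and C5 and between N1 and C3. 2% into the stretch of the path in which the bonds change, the electronic energy at B3LYP-D3(BJ)/def2-SVP in the gas phase stands at 7.6 kcal/mol above the complex of the two partners; C4-C5 is 2.56 Å long (bond order 0.09), N1-C3 is 2.70 Å long (0.06). Where does the transition state lie on the path? The transition state comes at 16% of the stretch of the path in which the bonds change. How high does it stand? The calculation gives a barrier of 9.9 kcal/mol in electronic energy above the complex of the two partners at B3LYP-D3(BJ)/def2-SVP in the gas phase; beside it stands a barrier of 12.0 kcal/mol in electronic energy above the complex of the two partners at ωB97M-V/def2-TZVP//B3LYP-D3(BJ)/def2-SVP in the gas phase. How far have the bond changes come at that point? Judged by how far the bond changes have come at the transition state, 15% on average (under 40% early, over 60% late), the transition state is early; the per cent of the stretch says where it lies on the way, which is another measure.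

Do C4-C5 and N1-C3 change together or one after the other? Along the path C4-C5 changes before N1-C3. In numbers, C4-C5 is half changed at 35% of the stretch of the path in which the bonds change, and N1-C3 is half changed at 56% of that stretch. The path has a single stage. The same two bonds, C4-C5 and N1-C3, are the ones to read at the next point. 74% into the stretch of the path in which the bonds change, the electronic energy at B3LYP-D3(BJ)/def2-SVP in the gas phase stands at 51.2 kcal/mol below the complex of the two partners; C4-C5 is 1.46 Å long (bond order 1.15), N1-C3 is 1.80 Å long (0.88). At 74% of that stretch the path is not yet at its end: the energy there lies 49.8 kcal/mol above the minimum at the product end of the path. The path as a whole has a reaction energy in electronic energy between the minima at the two ends of the path at B3LYP-D3(BJ)/def2-SVP in the gas phase that comes to -101.0 kcal/mol.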